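The forecaster thought the electrons would move in one closed loop. Here is the drawing: `CN1[CH2:4][CH:6]=[C:8](c2ccccc2Cl)[CH2:3]1>>Cn1[cH:4][cH:6][c:8](-c2ccccc2Cl)[cH:3]1.[H][H]`.

I read it atom by atom. The ring has five atoms, and one of them is a nitrogen bearing a methyl group. C3 and C4 are the saturated ring carbons on either side of that nitrogen. H3 sits on C3. H4 sits on C4. C6 and C8 share the ring double bond, and C8 carries the chlorophenyl ring. Two bonds break: H4-C4 and C3-H3. One bond forms: H4-H3. C4-C6 and C8-C3 gain double-bond character, and C6-C8 drops to a single bond. As drawn, from left to right, this step is a loss of dihydrogen from a five-membered ring (a 1,4-elimination across the ring).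

Now I follow the forecast, one step at a time. The forecaster reasoned that H4-C4 and C3-H3 would have to break in one event. It argued that this would be the main cost of the step. The forecaster thought the ring nitrogen should trim part of that cost. The chlorophenyl group should act as a spectator. A figure for the barrier would then be that cost minus the help from the nitrogen. The forecaster pictured H4-C4 stretched well past its normal length. It expected H4-H3 to be already close to the length of finished dihydrogen. It reasoned that breaking and forming should both be substantially advanced at the top. It concluded that the transition state would be central.

I commit to that and turn to the calculation. How high is the climb? I fix the terms: unless something else is named, an energy here is an electronic energy at ωB97M-V/def2-TZVP on geometries from B3LYP-D3(BJ)/def2-SVP in the gas phase, and a barrier is counted from the reactant at its lowest located minimum. With the saddle point and the minima on both sides kept as optimised at B3LYP-D3(BJ)/def2-SVP, the barrier in electronic energy above the reactant at its lowest located minimum in the gas phase comes to 44.9 kcal/mol at B3LYP-D3(BJ)/def2-SVP, 45.9 kcal/mol at B3LYP-D3(BJ)/def2-TZVP, 49.2 kcal/mol at M06-2X/6-31G(d), 48.6 kcal/mol at ωB97X-D/def2-TZVP and 47.1 kcal/mol at ωB97M-V/def2-TZVP. The blind forecast of 41.0 kcal/mol for the barrier in electronic energy above the reactant at its lowest located minimum at ωB97M-V/def2-TZVP//B3LYP-D3(BJ)/def2-SVP in the gas phase was 6.1 kcal/mol too low. The step as a whole carries a 5.3 kcal/mol reaction energy in electronic energy between the separate, relaxed molecules of the two sides at ωB97M-V/def2-TZVP//B3LYP-D3(BJ)/def2-SVP in the gas phase.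

Does a continuum alter the climb? I try two of them. Going from the gas phase to a conductor-like polarizable continuum model of acetonitrile at B3LYP-D3(BJ)/def2-SVP, in electronic energy, lowers the barrier, counted from the reactant at its lowest located minimum, by 1.1 kcal/mol. Going from the gas phase to a conductor-like polarizable continuum model of toluene at B3LYP-D3(BJ)/def2-SVP, in electronic energy, moves the barrier, counted from the reactant at its lowest located minimum, by 0.6 kcal/mol, which counts as about the same.

Now the geometry, beginning with the new bond. The path closes with H4-H3 at 0.76 Å at the product end of the path. The optimised structure has H4-H3 at 1.11 Å at the transition state. The forecast of 0.98 Å for H4-H3 was 0.13 Å too short.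

I move to the bond on C4. The path opens with H4-C4 at 1.12 Å at the reactant end of the path. The optimised structure has H4-C4 at 1.52 Å at the transition state. The forecast of 1.45 Å for H4-C4 was 0.07 Å too short, which counts as a hit.

The bond on C3 is the one I still owe. The path opens with C3-H3 at 1.11 Å at the reactant end of the path. The computed structure has C3-H3 at 1.48 Å at the transition state. C3-H3 at the transition state, 1.48 Å, is shorter than H4-C4, 1.52 Å.

Lengths alone leave me short, so I want electron counts as well. The bond orders are of Wiberg's kind, in the IAO basis and the charges are IAO charges, at B3LYP-D3(BJ)/def2-SVP. The three reacting bonds show a bond order of 0.39 for H4-H3 at the transition state, a bond order of 0.47 for H4-C4 and a bond order of 0.49 for C3-H3. Inside the ring I find a bond order of 1.22 for C4-C6, a bond order of 1.17 for C8-C3 and a bond order of 1.59 for C6-C8.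

I check the two leaving hydrogens. The calculation has H4 with a charge of 0.10 e at the reactant end of the path, and next H4 with a charge of -0.02 e at the transition state. The other one has H3 with a charge of 0.11 e at the reactant end of the path, and next H3 with a charge of -0.01 e at the transition state.

What does the path look like? The path runs in one stage. Along the path H4-C4 and C3-H3 change together. At the transition state, H4-C4 and C3-H3 are about equally far along.

How far has each bond come? H4-H3 has covered 39% of the way to its product bond order at the transition state. H4-C4 has covered 49% of the way to its product bond order. C3-H3 has covered 47% of the way to its product bond order. The three forming and breaking bonds have made 45% of their change in bond order on average. This goes with a synchronicity of 0.94 at the transition state.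

Where on the path does the top stand? The blind forecast that the transition state would be central holds: the transition state is central.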